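Start with the pyrone, `O=c1o[cH:7][cH:4][cH:3][cH:9]1`. C7 is the ring carbon bonded to the ring oxygen, and C9 is the ring carbon bonded to the carbonyl carbon of the ester group. C3 and C4 lie between them, each carrying one hydrogen. The alkene, `Cc1ccc([CH:2]=[CH2:1])cc1`, has a para-methylphenyl ring on C2 and a plain methylene end at C1. The reaction as drawn is `O=c1o[cH:7][cH:4][cH:3][cH:9]1.Cc1ccc([CH:2]=[CH2:1])cc1>>Cc1ccc([C@H:2]2[C@@H:9]3C(=O)O[C@@H:7]([CH:4]=[CH:3]3)[CH2:1]2)cc1`. As drawn, from left to right, this step is a Diels-Alder reaction of a 2-pyrone with an alkene.

Two bonds form. C9-C2 joins the ring carbon next to the carbonyl to the alkene carbon that holds the aryl ring, and C7-C1 joins the ring carbon on the oxygen to the methylene end. C2-C1 drops to a single bond. C9-C3 and C4-C7 each drop to a single bond, and C3-C4 rises to a double bond. The ester group stays whole and ends as a bridge from C9 to C7, across a new ring of six carbons: C9, C2, C1, C7, C4 and C3.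

Anyone planning this step has plain questions. How high is the barrier to making those two bonds? How far does that number differ from level to level? What part does the dispersion term play?

The saddle point and the minima on both sides were optimised at B3LYP-D3(BJ)/def2-SVP, and every other level here is a single point on those structures. The level is B3LYP-D3(BJ)/def2-SVP in the gas phase and the energies are given in electronic energy, unless something else is named; a barrier is counted from the separated molecules. On the structures as optimised, the calculation gives a barrier of 13.3 kcal/mol in electronic energy above the separated molecules at B3LYP-D3(BJ)/def2-SVP in the gas phase. The step as a whole comes with a reaction energy in electronic energy between the separate, relaxed molecules of the two sides at B3LYP-D3(BJ)/def2-SVP in the gas phase that comes to -23.3 kcal/mol.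

Now take the dispersion term away and use a different basis set as well, which brings us to B3LYP/6-31G(d). The single point there gives a barrier of 23.7 kcal/mol in electronic energy above the separated molecules at B3LYP/6-31G(d)//B3LYP-D3(BJ)/def2-SVP in the gas phase. Going from B3LYP-D3(BJ)/def2-SVP to B3LYP/6-31G(d)//B3LYP-D3(BJ)/def2-SVP, in electronic energy in the gas phase, raises the barrier, counted from the separated molecules, by 10.4 kcal/mol. For the whole step, this single point has a reaction energy in electronic energy between the separate, relaxed molecules of the two sides at B3LYP/6-31G(d)//B3LYP-D3(BJ)/def2-SVP in the gas phase that comes to -14.2 kcal/mol.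

Next, the basis set is swapped, giving B3LYP/def2-SVP. The saddle point now comes out with a barrier of 24.3 kcal/mol in electronic energy above the separated molecules at B3LYP/def2-SVP//B3LYP-D3(BJ)/def2-SVP in the gas phase. The two ends of the step are separated by a reaction energy in electronic energy between the separate, relaxed molecules of the two sides at B3LYP/def2-SVP//B3LYP-D3(BJ)/def2-SVP in the gas phase that comes to -13.6 kcal/mol.

What does the dispersion term do on these structures? At B3LYP-D3(BJ)/def2-SVP, in electronic energy, the D3(BJ) dispersion term lowers the barrier, counted from the separated molecules, by 11.0 kcal/mol.

One last single point remains. For the saddle point, the calculation has a barrier of 12.8 kcal/mol in electronic energy above the separated molecules at PBE0-D3(BJ)/def2-TZVP//B3LYP-D3(BJ)/def2-SVP in the gas phase. The whole step comes with a reaction energy in electronic energy between the separate, relaxed molecules of the two sides at PBE0-D3(BJ)/def2-TZVP//B3LYP-D3(BJ)/def2-SVP in the gas phase that comes to -29.1 kcal/mol. Set against the level of the geometry, going from B3LYP-D3(BJ)/def2-SVP to PBE0-D3(BJ)/def2-TZVP//B3LYP-D3(BJ)/def2-SVP, in electronic energy in the gas phase, moves the barrier, counted from the separated molecules, by 0.5 kcal/mol, which counts as about the same.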